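The bonds to be made and broken carry their atom labels in the drawing: `C/C(Br)=[C:8]1/[CH2:6][C:3](=O)[O:5]1>>CC(Br)=[C:8]=[CH2:6].O=[C:3]=[O:5]`. As drawn, from left to right, this step is a loss of carbon dioxide from a 4-alkylidene beta-lactone to an allene. C6-C3 and O5-C8 are the two bonds that break, and both belong to the ring of the reactant. C6-C8 rises to a double bond, and so does C3-O5. The left side holds one molecule, a four-membered lactone with an exocyclic double bond. The right side holds two molecules, the allene and carbon dioxide. C8 is the ring carbon that carries the exocyclic double bond, and the outer carbon of that double bond bears a bromine and a methyl group. In the allene, C8 is the central carbon, with a double bond on each side. C6 is a methylene carbon with two hydrogens, and it becomes the methylene end of the allene. C3 is the carbonyl carbon of the lactone and O5 its ring oxygen; in carbon dioxide, C3 is the central carbon and O5 one of the two oxygens. The geometries, the harmonic frequencies and the energies all come from one level, B3LYP-D3(BJ)/def2-SVP in the gas phase; the class is one in which one molecule becomes two; each reaction energy is the difference between the separate, relaxed molecules of the two sides: what the product side has, less what the reactant side has; free energies are for ideal gases at 298.15 K, each species at 1 atm. In electronic energy the reaction energy is 0.9 kcal/mol, in free energy -13.0 kcal/mol: this step's correction comes to -13.9 kcal/mol. By itself the entropy term is -11.9 kcal/mol: each of the two products has translation and rotation of its own, where the one reactant had a single share; the remaining -2.0 kcal/mol of the correction comes from zero-point energy and thermal enthalpy. Whatever the class, over 8,144 computed steps in which one molecule becomes two, the largest with 24 non-hydrogen atoms, the corrections centre on a median of -15.1 kcal/mol, with four in five between -17.1 kcal/mol and -13.3 kcal/mol; for a similar step of a class not counted here: take 15.1 kcal/mol off its electronic reaction energy; margin 2.0 kcal/mol. The margin is too narrow for some kinds of splitting, though, which take off about 18 kcal/mol. Set apart as this class, 60 counted steps show a median correction of -14.1 kcal/mol, with -14.3 kcal/mol to -13.6 kcal/mol for four in five; this step's own correction lies inside that range. The finer rule puts the reaction energy in free energy of a further step of the class at its electronic reaction energy less 14.1 kcal/mol, margin 0.5 kcal/mol (how far that range reaches from its median); both margins are on the correction between the two kinds of energy, neither on the level's own error. Worked on this step, the rule by the count of molecules gives -14.2 kcal/mol; computed: -13.0 kcal/mol; 1.2 kcal/mol apart, inside the count's margin of 2.0 kcal/mol. The class's rule, worked likewise: 0.9 kcal/mol less 14.1 kcal/mol gives -13.2 kcal/mol, 0.2 kcal/mol from the computed -13.0 kcal/mol, inside the class's margin of 0.5 kcal/mol; on this step the class's rule is the closer of the two.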